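In `C[C:6](=[CH2:3])[CH2:2][O:9][C:4](C)=[S:8]>>C[C:6]([CH2:3][S:8][C:4](C)=[O:9])=[CH2:2]`, a methyl group sits on C6, the middle carbon of the allyl part, and another sits on C4, the thiocarbonyl carbon. C2 and C3, the two ends of the allyl part, are plain methylene carbons with nothing else on them. The starting material is a thionoacetate ester: O9 joins C2 to C4, S8 is double-bonded to C4, and C3 is double-bonded to C6 at the open end of the allyl part. S8, C4, O9, C2, C6 and C3 make up a ring of six atoms, chair-shaped at the saddle point. S8-C3 forms and O9-C2 breaks in the same step. C6-C3 drops to a single bond and C2-C6 rises to a double bond, and on the other side of the ring S8-C4 drops to a single bond and C4-O9 rises to a double bond. What is new in the product, a thioacetate ester, is the sulfur on C3 and a carbonyl at C4, with C2 as the open methylene end.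

34 reactions that we have computed ourselves make up a card (a summary in numbers, counted over reactions of one class) of this reaction's class: each is, as drawn, a [3,3] rearrangement of an O-allylic thiono compound to the S-allylic thiolo compound, drawn as one step; without exception they start from an O-allyl thionoacetate with a group on the middle carbon of the allyl part; the card takes, of each reaction, the path that passes through a chair-shaped saddle point. The level is ωB97M-V/def2-TZVP//B3LYP-D3(BJ)/def2-SVP in the gas phase, the energies are electronic, and a barrier counts from the minimum at the reactant end of the path. Half of the card's barriers lie under 33.3 kcal/mol, half over it; the middle eight tenths reach from 32.5 kcal/mol to 35.9 kcal/mol. On its own members, one left out at a time, the card's estimate errs by 1.5 kcal/mol on the mean and stays within two kcal/mol for 76% of them. The card's estimate for this reaction, made without it, comes to 33.2 kcal/mol. For this reaction the calculation gives a barrier of 33.8 kcal/mol. That lies inside the span of the card's middle eight tenths. By 0.6 kcal/mol the estimate is too low: a miss smaller than the card's mean error, 1.5 kcal/mol. At the saddle point, for S8-C3 eight of ten of the card's reactions have 2.55 Å to 2.63 Å, the card estimates 2.59 Å, and the calculation gives 2.61 Å; for O9-C2 eight of ten of the card's reactions have 1.88 Å to 1.91 Å, the card estimates 1.89 Å, and the calculation gives 1.90 Å.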